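Let us start at the reactant end of the path, with the two molecules as they are drawn: `FC(F)(F)[C:6]#[N+:8][S-:7].N#CC[N:5]=[CH2:9]>>N#CC[N:5]1[S:7][N:8]=[C:6](C(F)(F)F)[CH2:9]1`. Take the left-hand molecule, `FC(F)(F)[C:6]#[N+:8][S-:7]`, and read it atom by atom. A trifluoromethyl group stands on C6, a triple bond joins C6 to N8, and S7 is bonded to N8. You will see a formal positive charge on N8 and a formal negative charge on S7. Now the other partner, `N#CC[N:5]=[CH2:9]`. A double bond joins N5 to C9, C9 is a methylene end, and N5 carries a methylene group bearing a cyano group.

As drawn, from left to right, this step is a 1,3-dipolar cycloaddition of a nitrile sulfide to an imine. This way round is computed here as a rival to the other one; whether partners of these two kinds take it in an experiment is not said here.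

Now read the drawing for the bonds. Two new bonds form, C6-C9 and S7-N5. C9-N5 drops to a single bond. In the drawing, C6-N8 is triple on the left and double on the right. The product is `N#CC[N:5]1[CH2:9][C:6](C(F)(F)F)=[N:8][S:7]1`, and it carries a five-membered ring. Go round that ring yourself: N5 to S7, S7 to N8, N8 to C6, C6 to C9, and C9 back to N5. The trifluoromethyl group is still on C6 in the product, and the cyano group is drawn alike on both sides.

You need two conventions from here on. Energies are given in electronic energy at B3LYP-D3(BJ)/def2-SVP in the gas phase, unless something else is named, and a barrier is counted from the complex of the two partners. Bond orders are Wiberg bond orders in the IAO basis and charges are IAO charges.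

Keep your eyes on two pairs of atoms, C6 with C9 and S7 with N5. At 1% of the stretch of the path in which the bonds change the electronic energy at B3LYP-D3(BJ)/def2-SVP in the gas phase is 5.9 kcal/mol above the complex of the two partners, with C6-C9 at 2.62 Å (bond order 0.05), S7-N5 at 3.02 Å (0.05).

How high is the barrier you have to cross? The calculation finds a 12.2 kcal/mol barrier in electronic energy above the complex of the two partners at B3LYP-D3(BJ)/def2-SVP in the gas phase. Beside it stands a 15.0 kcal/mol barrier in electronic energy above the complex of the two partners at ωB97M-V/def2-TZVP//B3LYP-D3(BJ)/def2-SVP in the gas phase.

Where does the transition state lie? The transition state comes at 39% of the stretch of the path in which the bonds change.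

How far has the change in bond order gone at that point? The two forming bonds have made 31% of their change in bond order at the transition state, on average: by that measure (under 40% early, over 60% late) it is early; where it lies on the way, in per cent of the stretch, is another measure. The path runs in one stage.

Now go over the pass and look again at C6-C9 and S7-N5. At 99% of the stretch of the path in which the bonds change the electronic energy at B3LYP-D3(BJ)/def2-SVP in the gas phase is 22.6 kcal/mol below the complex of the two partners, with C6-C9 at 1.53 Å (bond order 0.97), S7-N5 at 1.99 Å (0.83).

At 99% of that stretch the path is not yet at its end: the energy there lies 7.8 kcal/mol above the minimum at the product end of the path. The calculation gives a reaction energy in electronic energy between the minima at the two ends of the path at B3LYP-D3(BJ)/def2-SVP in the gas phase that comes to -30.4 kcal/mol. This step's reaction energy is better taken from ωB97M-V/def2-TZVP, which on the same geometries gives -42.4 kcal/mol.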